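Look at the two molecules as drawn before you think about any energy. In `CN(C)C(=O)[CH:6]=[N+:1]=[N-:5]` the carbon C6 carries one hydrogen and the carbonyl carbon of a dimethylamide group, and it is joined to N1, which is joined to the terminal N5. In `C[C:8]1=[CH:9]C1` a three-membered ring holds the double bond C9-C8. C8 bears a methyl group, and C9 bears a hydrogen.

Which bonds must form? C6-C9 forms and N5-C8 forms, as the product `CN(C)C(=O)[C@@H:6]1[N:1]=[N:5][C@@:8]2(C)C[C@@H:9]12` shows. The product keeps the three-membered ring, now fused to a new five-membered ring.

How high would you put the barrier from the structures alone? The forecaster reasoned that the bent double bond of the small ring would already have paid part of the price of bending at the saddle point. It thought the amide group should make the diazo partner somewhat sluggish against an unsubstituted one. It expected a small extra penalty from the s-trans arrangement. The forecaster concluded that the climb should still be an easy one.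

And the reaction energy? The forecaster reasoned that turning two pi bonds into two sigma bonds should release much energy. It expected the opening of the ring double bond to add to the release. It thought the delocalisation given up by the diazoamide would take a little back.

Now you need a convention for the energies: the level is ωB97M-V/def2-TZVP//B3LYP-D3(BJ)/def2-SVP in the gas phase and the energies are given in electronic energy, unless something else is named; a barrier is counted from the separated molecules. With that settled, the calculation finds a 16.3 kcal/mol barrier in electronic energy above the separated molecules at ωB97M-V/def2-TZVP//B3LYP-D3(BJ)/def2-SVP in the gas phase. On the height of the climb, the blind forecast of 10.0 kcal/mol for the barrier in electronic energy above the separated molecules at ωB97M-V/def2-TZVP//B3LYP-D3(BJ)/def2-SVP in the gas phase was 6.3 kcal/mol too low. For the other side of the step the computed result is a reaction energy in electronic energy between the separate, relaxed molecules of the two sides at ωB97M-V/def2-TZVP//B3LYP-D3(BJ)/def2-SVP in the gas phase that comes to -59.7 kcal/mol. The blind forecast of -52.0 kcal/mol for the reaction energy in electronic energy between the separate, relaxed molecules of the two sides at ωB97M-V/def2-TZVP//B3LYP-D3(BJ)/def2-SVP in the gas phase was 7.7 kcal/mol too high.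

What does the same saddle point give at other levels? Side by side, on the geometries optimised at B3LYP-D3(BJ)/def2-SVP, the saddle point's and those of the minima on both sides, the barrier in electronic energy above the separated molecules in the gas phase comes to 11.2 kcal/mol at B3LYP-D3(BJ)/def2-SVP, 14.0 kcal/mol at M06-2X/6-31G(d), 17.8 kcal/mol at M06-2X/def2-TZVP, 15.2 kcal/mol at ωB97X-D/def2-SVP and 16.3 kcal/mol at ωB97M-V/def2-TZVP. Measured against the geometry's own level, going from B3LYP-D3(BJ)/def2-SVP to M06-2X/6-31G(d)//B3LYP-D3(BJ)/def2-SVP, in electronic energy in the gas phase, raises the barrier, counted from the separated molecules, by 2.8 kcal/mol. With the same functional in another basis, going from B3LYP-D3(BJ)/def2-SVP to M06-2X/def2-TZVP//B3LYP-D3(BJ)/def2-SVP, in electronic energy in the gas phase, raises the barrier, counted from the separated molecules, by 6.6 kcal/mol. For the remaining one, going from B3LYP-D3(BJ)/def2-SVP to ωB97X-D/def2-SVP//B3LYP-D3(BJ)/def2-SVP, in electronic energy in the gas phase, raises the barrier, counted from the separated molecules, by 4.0 kcal/mol.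

Last, what does a surrounding medium do? In the one model of acetonitrile, going from the gas phase to a conductor-like polarizable continuum model of acetonitrile at B3LYP-D3(BJ)/def2-SVP, in electronic energy, raises the barrier, counted from the separated molecules, by 1.7 kcal/mol. In the other, going from the gas phase to the SMD (solvation model based on density) continuum model of acetonitrile at B3LYP-D3(BJ)/def2-SVP, in electronic energy, raises the barrier, counted from the separated molecules, by 1.3 kcal/mol. For toluene, going from the gas phase to a conductor-like polarizable continuum model of toluene at B3LYP-D3(BJ)/def2-SVP, in electronic energy, moves the barrier, counted from the separated molecules, by 0.9 kcal/mol, which counts as about the same, and going from the gas phase to the SMD (solvation model based on density) continuum model of toluene at B3LYP-D3(BJ)/def2-SVP, in electronic energy, moves the barrier, counted from the separated molecules, by 0.9 kcal/mol, which counts as about the same.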